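`COC(=O)[N-:6]/[N+:9](C)=[N:1]/C.FC(F)(F)[C:8]#[CH:5]>>COC(=O)[N:6]1[N:9](C)[N:1](C)[CH:5]=[C:8]1C(F)(F)F`

`COC(=O)[N-:6]/[N+:9](C)=[N:1]/C.Br[C:8]#[CH:5]>>COC(=O)[N:6]1[N:9](C)[N:1](C)[CH:5]=[C:8]1Br`

The pair shown is made of two reactions of a single class: each time, from left to right as drawn, a 1,3-dipolar cycloaddition of an azimine to an alkyne.

One thing separates the two drawings: the trifluoromethyl member carries a trifluoromethyl group on C8 of its alkyne, and the bromo member carries a bromine atom on that carbon. In each member, the left-hand side holds two separate molecules. One is the azimine, an open chain of three nitrogens, N6, N9 and N1. N6 bears the methoxycarbonyl group and a negative formal charge, N9 bears a methyl group and a positive formal charge, and N1 bears a methyl group and is double-bonded to N9. The other molecule is the alkyne, with a hydrogen on C5 and the varied group on C8. The right-hand side holds one molecule, built around a ring of five atoms: N6, N9, N1, C5 and C8. Two bonds form, N1-C5 and N6-C8, and the left-hand side has neither of them. No bond is gone outright. N1-N9 drops to a single bond, and C5-C8 drops to a double bond. The formal charges on N6 and N9 are gone. The varied group sits directly on C8, an atom whose bonds change, on both sides of the arrow: on the left-hand side at one end of the alkyne, on the right-hand side on the ring carbon bonded to N6.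

The reaction energies compared are electronic ones, for the gas phase; two reaction energies within 1.0 kcal/mol of each other are too close to call; otherwise the more negative one is named as the lower; both reaction energies are defined alike: the difference between the separate, relaxed molecules of the two sides, with the left-hand side subtracted; at neither level is a structure relaxed again: reactants and products stand as optimised at B3LYP-D3(BJ)/def2-SVP.

The trifluoromethyl member's reaction energy at M06-2X/def2-TZVP amounts to -64.0 kcal/mol, the bromo member's to -61.0 kcal/mol; the two differ by 3.0 kcal/mol, with the trifluoromethyl member the lower.

At ωB97M-V/def2-TZVP the reaction energy of the trifluoromethyl member is -66.4 kcal/mol and that of the bromo member -63.8 kcal/mol: a difference of 2.6 kcal/mol, and the trifluoromethyl member lies lower.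

Run the bromo member's reaction forwards and the trifluoromethyl member's backwards, on paper: the energy of that exchange is the bromo member's reaction energy less the trifluoromethyl member's.

Putting ωB97M-V/def2-TZVP in place of M06-2X/def2-TZVP shifts the trifluoromethyl member's reaction energy by -2.4 kcal/mol and the bromo member's by -2.8 kcal/mol: the difference goes from +3.0 kcal/mol to +2.6 kcal/mol, a change of 0.4 kcal/mol.

The count for this class covers 590 pairs built from 390 reactions: the median shift of a reaction energy is 2.8 kcal/mol in size, the median change of a difference 0.3 kcal/mol; eight in ten differences change by 0.7 kcal/mol or less; of 488 pairs with a lower member at M06-2X/def2-TZVP, that member is still the lower at ωB97M-V/def2-TZVP in 459, the other one in none, and the call is too close in 29; the pairs counted for the class include this pair.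

For one more pair from the class, the difference at M06-2X/def2-TZVP serves as the estimate at ωB97M-V/def2-TZVP, to within 0.7 kcal/mol eight times out of ten; the ranking is kept in 459 of 488 ranked pairs; a difference changes by 0.3 kcal/mol in the median, a reaction energy on its own shifts by 2.8 kcal/mol: at least twice as much; the accuracy of either level is not what these counts test.

For this pair the rule is off by 0.4 kcal/mol, a miss within the 0.7 kcal/mol that covers eight pairs in ten; at M06-2X/def2-TZVP as at ωB97M-V/def2-TZVP, the lower reaction energy belongs to the trifluoromethyl member.

How often such an estimate holds was counted on some computed cases of the class; for further cases it may hold less often.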